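You should start with what the forecaster could see: the structures, the bonds that change, the level, the medium and the question asked. What could it not see? Any number from the calculation, and you should keep that in mind as we go.

Here is the step as drawn: `COc1ccccc1[S@@:5](=[O:1])[S:2][CH3:4]>>COc1ccccc1[S:5][OH:1].[S:2]=[CH2:4]`. On the left, S5 carries the aryl ring with its ortho methoxy group, a double bond to O1 and a single bond to S2, and S2 carries the methyl group with C4. Which bonds must change? H4-O1 forms, while H4-C4 and S2-S5 break. C4-S2 rises to a double bond and S5-O1 drops to a single bond. The reacting atoms O1, S5, S2, C4 and H4 form a ring of five atoms at the transition state.

The step drawn here, read from left to right, is a syn elimination of a thiosulfinate over five centres, giving a thiocarbonyl compound and a sulfenic acid.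

What should such a step cost? The forecaster reasoned that the bond between the two sulfur atoms would be long and weak. It reasoned that O1 would be a good basic acceptor for H4, while it judged the methyl hydrogens to be weakly acidic. The forecaster expected the main cost to lie in breaking the carbon-hydrogen bond. It thought the thiocarbonyl product a poor pi system next to a carbonyl, and it expected a weak driving force. The transition state should therefore sit near the middle of the path, with H4 shared between C4 and O1 and the sulfur-sulfur bond stretched short of breaking. Its barrier should be the one typical of cyclic eliminations with a sulfinyl oxygen. The forecaster guessed a figure for that barrier, and it guessed one each for the forming oxygen-hydrogen distance and the sulfur-sulfur distance.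

Now you leave the forecast and go to the calculation. How high is the barrier? The level is PBE0-D3(BJ)/def2-TZVP//B3LYP-D3(BJ)/def2-SVP in the gas phase and the energies are given in electronic energy, unless something else is named; a barrier is counted from the minimum at the reactant end of the path. With the saddle point and the minima on both sides kept as optimised at B3LYP-D3(BJ)/def2-SVP, the barrier in electronic energy above the minimum at the reactant end of the path in the gas phase comes to 17.6 kcal/mol at B3LYP-D3(BJ)/def2-SVP, 21.3 kcal/mol at B3LYP/6-31G(d), 25.2 kcal/mol at B3LYP-D3(BJ)/def2-TZVP, 29.0 kcal/mol at ωB97X-D/def2-TZVP and 25.8 kcal/mol at PBE0-D3(BJ)/def2-TZVP. The blind forecast of 30.0 kcal/mol for the barrier in electronic energy above the minimum at the reactant end of the path at PBE0-D3(BJ)/def2-TZVP//B3LYP-D3(BJ)/def2-SVP in the gas phase lies 4.2 kcal/mol over the calculated value.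

And the whole step? The calculation places the two ends of the path at a reaction energy of 25.2 kcal/mol in electronic energy between the minima at the two ends of the path at PBE0-D3(BJ)/def2-TZVP//B3LYP-D3(BJ)/def2-SVP in the gas phase. At this level the step is uphill, and less favourable than the forecast of a weak driving force suggested.

What does a continuum around the molecule do? Going from the gas phase to a conductor-like polarizable continuum model of acetonitrile at B3LYP-D3(BJ)/def2-SVP, in electronic energy, raises the barrier, counted from the reactant at its lowest located minimum, by 1.2 kcal/mol. For the second medium, going from the gas phase to the SMD (solvation model based on density) continuum model of toluene at B3LYP-D3(BJ)/def2-SVP, in electronic energy, moves the barrier, counted from the reactant at its lowest located minimum, by 0.2 kcal/mol, which counts as about the same.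

Where does H4 stand at the saddle point? On the carbon side, the optimised structures have an H4-C4 distance of 1.10 Å at the reactant end of the path and an H4-C4 distance of 1.43 Å at the transition state. On the oxygen side you find an H4-O1 distance of 0.99 Å at the product end of the path and an H4-O1 distance of 1.19 Å at the transition state. The forecast of 1.30 Å for H4-O1 is 0.11 Å longer than the calculated value.

Turn to the bond between the two sulfur atoms: the structures have an S2-S5 distance of 2.23 Å at the reactant end of the path and an S2-S5 distance of 2.59 Å at the transition state. The forecast of 2.60 Å for S2-S5 is 0.01 Å longer than the calculated value and counts as a hit.

Around the ring, the saddle point shows an angle H4-C4-S2-S5 of -4° at the transition state.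

How far have the electrons moved? The bond orders are of Wiberg's kind, in the IAO basis and the charges are IAO charges, at B3LYP-D3(BJ)/def2-SVP. For the sulfur that carries the aryl ring, you have S5 with a charge of 0.98 e at the reactant end of the path and S5 with a charge of 0.71 e at the transition state. For the oxygen, you have O1 with a charge of -0.81 e at the reactant end of the path and O1 with a charge of -0.65 e at the transition state.

Now the bonds themselves. The two bonds to the migrating hydrogen have a bond order of 0.49 for H4-O1 and a bond order of 0.40 for H4-C4. The bond between the two sulfur atoms has a bond order of 0.39 for S2-S5. The bond order of H4-C4 at the transition state, 0.40, and that of S2-S5, 0.39, are about the same. The other two bonds of the ring have a bond order of 1.42 for C4-S2 at the transition state and a bond order of 1.08 for S5-O1.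

How far along is each bond? H4-O1 has made 60% of its change in bond order. H4-C4 has made 61% of its change in bond order. S2-S5 has made 56% of its change in bond order. On average the three forming and breaking bonds stand at 59% of their change in bond order. The optimised structure has a synchronicity of 0.98 at the transition state. The path runs in one stage. The blind forecast that the transition state would be central holds: the saddle point is central.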